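`[n:1]1[n:3][cH:7][o:2][cH:6]1`

A: Begin with the ring in which the bonds change. At the saddle point the reacting atoms form a ring of four atoms, and N1, C6, O2 and C7 are the four that the drawn structures point to.

B: Show me the starting structure, then.

A: The reactant is `[n:1]1[n:3][cH:7][o:2][cH:6]1`, a ring of five atoms. O2 sits between the two carbons C6 and C7. N1 is bonded to C6, N3 is bonded to C7, and the two nitrogens are joined to each other.

B: And the product?

A: It is `[N:1]1([CH:6]=[O:2])[N:3]=[CH:7]1`. N1-C7 forms, so N1, N3 and C7 now make a ring of three atoms. O2-C7 breaks, which leaves O2 attached to C6 alone. O2-C6 rises to a double bond, and C6, still carrying its hydrogen, hangs on N1 as a formyl group outside the new ring.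

B: So one ring opens at O2 while a second one closes at N1, in the same step. Where do the geometries come from?

A: The saddle point and the minima on both sides were optimised at B3LYP-D3(BJ)/def2-SVP in the gas phase. The other levels are single points on those geometries.

B: Then my questions are these. How high is the climb? And how much does that number move when the level changes?

A: A convention before any number: energies are given in electronic energy at B3LYP-D3(BJ)/def2-SVP in the gas phase, unless something else is named, and a barrier is counted from the minimum at the reactant end of the path.

B: Good. Give me the shifts ahead of the barriers themselves, beginning with the level that carries the same basis set.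

A: For that level the calculation gives a clear statement: going from B3LYP-D3(BJ)/def2-SVP to B3LYP/def2-SVP//B3LYP-D3(BJ)/def2-SVP, in electronic energy in the gas phase, moves the barrier, counted from the minimum at the reactant end of the path, by 0.4 kcal/mol, which counts as about the same.

B: And the remaining level?

A: There the calculation finds that going from B3LYP-D3(BJ)/def2-SVP to M06-2X/def2-TZVP//B3LYP-D3(BJ)/def2-SVP, in electronic energy in the gas phase, raises the barrier, counted from the minimum at the reactant end of the path, by 1.4 kcal/mol.

B: Now the barriers, in the same order of levels.

A: The calculation finds that, with the saddle point and the minima on both sides kept as optimised at B3LYP-D3(BJ)/def2-SVP, the barrier in electronic energy above the minimum at the reactant end of the path in the gas phase comes to 82.3 kcal/mol at B3LYP-D3(BJ)/def2-SVP, 82.7 kcal/mol at B3LYP/def2-SVP and 83.7 kcal/mol at M06-2X/def2-TZVP.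

B: What about the energy between the two ends of the path, at the geometry's own level?

A: For that the calculation gives a reaction energy in electronic energy between the minima at the two ends of the path at B3LYP-D3(BJ)/def2-SVP in the gas phase that comes to 55.9 kcal/mol.

B: And at the second level?

A: There the calculation yields a reaction energy in electronic energy between the minima at the two ends of the path at B3LYP/def2-SVP//B3LYP-D3(BJ)/def2-SVP in the gas phase that comes to 55.9 kcal/mol.

B: The third?

A: The calculation gives a reaction energy in electronic energy between the minima at the two ends of the path at M06-2X/def2-TZVP//B3LYP-D3(BJ)/def2-SVP in the gas phase that comes to 57.0 kcal/mol.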